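`C[CH:8]([NH:6][CH:2](N)C#N)[CH3:4]`

On C8 sit two methyl groups, one of them C4, and on C2 an amino group and a cyano group, with N6 between the two carbons, in `C[CH:8]([NH:6][CH:2](N)C#N)[CH3:4]>>C/[CH:8]=[NH+:6]/[C-:2](N)C#N.[CH4:4]`. In this step a carbon-hydrogen bond forms, a carbon-carbon bond breaks, a carbon-hydrogen bond breaks and a carbon-nitrogen single bond becomes a double bond; the steps of its class, steps that start from one molecule, taken from two public data sets and computed anew, all share this pattern of bonds between the same elements. For the class it counts which bonds change and which of them share an atom, nothing else in the molecule; no member has more than 9 non-hydrogen atoms.

What is the starting molecule? `C[CH:8]([CH3:4])[NH:6][CH:2](N)C#N` is one neutral open chain with no ring. C8 is the central carbon of an isopropyl group and carries a hydrogen of its own. N6 is a secondary amine nitrogen with one hydrogen, bonded to C8 and C2. C2 is a saturated carbon with four different neighbours: N6, the nitrogen of the amino group, the carbon of the cyano group, and H2.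

Which bonds are cut, and which one is made? C2-H2 breaks, and C8-C4 breaks. H2 and C4 stand on the two carbons flanking N6. The new bond is C4-H2. C4 with its three hydrogens and H2 makes up methane, `C`, a molecule of its own.

What is new in the other product? `C/[CH:8]=[NH+:6]/[C-:2](N)C#N` is what remains of the reactant. C8-N6 rises to a double bond. C8 now bears one methyl group and one hydrogen beside that double bond, and N6, with its hydrogen, bears a formal positive charge. C2 now has no hydrogen, has three neighbours and bears a formal negative charge. The two charges stand on adjacent atoms, and the molecule as a whole is neutral.

The two barriers are taken from the minimum at the reactant end of the path; one level serves throughout, B3LYP-D3(BJ)/def2-SVP, for geometries and harmonic frequencies too; free energies are for an ideal gas at 1 atm, 298.15 K; in this class one molecule passes through the saddle point. A Gibbs free energy of activation adds to the electronic barrier the changes in zero-point energy, thermal enthalpy and, times minus the temperature, entropy. In electronic energy the barrier is 69.4 kcal/mol, in free energy 64.0 kcal/mol: this step's correction comes to -5.4 kcal/mol. One molecule keeps its translation and nearly all its rotation: the entropy term alone comes to -0.4 kcal/mol. Over 38 counted steps of the class: a median correction of -5.9 kcal/mol, -7.3 kcal/mol to -3.7 kcal/mol for four in five; this step's correction lies inside that range. With only the electronic barrier of a further step in hand: take off 5.9 kcal/mol, keep 2.2 kcal/mol as margin; at least four of five counted steps lay inside. Applied here the rule yields 63.5 kcal/mol, the calculation 64.0 kcal/mol; that leaves 0.5 kcal/mol, which is inside the margin.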